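You are looking for the bonds that have to be made and broken, label by label, in this reaction: `COC(=O)[C:10]1=[CH:9]CCCC1=O.FC(F)(F)[C:6](=[O:2])[O:8][OH:5]>>COC(=O)[C@:10]12C(=O)CCC[C@H:9]1[O:5]2.FC(F)(F)[C:6]([OH:2])=[O:8]`. As drawn, from left to right, this step is an epoxidation of an alkene by a peracid (the Prilezhaev reaction).

Which bonds are new on the product side? C10-O5, C9-O5 and H5-O2. And which are gone? O5-H5 and O5-O8.

Now take the molecules one at a time, starting on the left. The alkene partner is a six-membered carbon ring that holds a ketone and a methyl ester. Where is its double bond? It is C10-C9. What sits on these two atoms? C10 bears the methyl ester and the ketone carbon of the ring, and it has no hydrogen. C9 bears one hydrogen and a ring methylene.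

The other molecule on the left is trifluoroperacetic acid. Follow its chain from the trifluoromethyl group: that group stands on C6, C6 carries O2 as its carbonyl oxygen, and O8 links C6 to O5, which holds H5.

What do you find on the right? O5 has left O8 and passes to the alkene carbons, and C10-C9 drops to a single bond. The new ring is three-membered, an epoxide, and it shares one edge with the six-membered ring. The drawing of this bicyclic product gives a defined configuration at C10 and at C9.

The second product is trifluoroacetic acid. H5 passes from O5 to O2, C6-O2 drops to a single bond, and O8-C6 rises to a double bond.

A reaction energy is the difference between the separate, relaxed molecules of the two sides; all energies are electronic energies in the gas phase; the geometries come from B3LYP-D3(BJ)/def2-SVP and stay the same at both levels.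

For this step the calculation gives a reaction energy of -46.9 kcal/mol at B3LYP-D3(BJ)/def2-SVP and of -49.5 kcal/mol at ωB97M-V/def2-TZVP; the shift is -2.6 kcal/mol.

Over 503 counted steps of this class, the same change of level shifts the reaction energy by -2.0 kcal/mol in the median, by -2.8 kcal/mol to -1.4 kcal/mol in eight of ten; among those counted, this step lies inside that span.

With a further step of this class in hand, the reaction energy at ωB97M-V/def2-TZVP is estimated as the one at B3LYP-D3(BJ)/def2-SVP less 2.0 kcal/mol; 0.8 kcal/mol is the margin (how far that span reaches from its median); the margin tells how well the one level can stand in for the other in this class, not how accurate either is.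

On this step: -46.9 kcal/mol less 2.0 kcal/mol gives -48.9 kcal/mol, where ωB97M-V/def2-TZVP gives -49.5 kcal/mol, a gap of 0.6 kcal/mol, inside the margin.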